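`COC/[N:4]=[C:1](\C)[O:2][C:7](C)=O>>COC[N:4]([C:1](C)=[O:2])[C:7](C)=O`

`COC(=O)c1ccc(/[N:4]=[C:1](\C)[O:2][C:7](C)=O)cc1>>COC(=O)c1ccc([N:4]([C:1](C)=[O:2])[C:7](C)=O)cc1`

The two reactions shown share their class: either one, taken from left to right as drawn, is a Mumm rearrangement.

Shared by the methoxymethyl member and the 4-(methoxycarbonyl)phenyl member: the reacting atoms N4, C1, O2 and C7, and a single molecule on each side of the arrow. The account of the bonds is the same for both. On the left-hand side, N4 is double-bonded to C1, and C1 also bears a methyl group and O2. O2 is bonded to C7, the carbonyl carbon of an acetyl group. On the right-hand side, N4 carries two acetyl groups, one through C1 and one through C7, and O2 is the carbonyl oxygen on C1. New on the right-hand side: the N4-C7 bond forms. Gone from the left-hand side: the O2-C7 bond breaks. Also, C1-O2 rises to a double bond and C1-N4 drops to a single bond.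

The one group that changes is the substituent on N4, and it sits on that atom on both sides, so directly on an atom whose bonds change. In the methoxymethyl member, a methylene carbon is bonded to N4, and that carbon bears the methoxy oxygen. In the 4-(methoxycarbonyl)phenyl member, a ring carbon of the phenyl group is bonded to N4. The methoxycarbonyl group stands para to N4 on that ring, well away from the atoms whose bonds change, with the whole ring in between.

Only the medium changes; the reaction energies stay electronic and at B3LYP-D3(BJ)/def2-SVP; lower means further towards the negative; at 1.0 kcal/mol or less apart, two reaction energies are too close to call; reactants and products keep their gas-phase structures, and the solvent model is applied to these in a single-point calculation; right-hand side less left-hand side, taken between the reactant and the product, each at its lowest located minimum: that is either member's reaction energy.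

For the reaction energy in the gas phase the calculation returns -20.4 kcal/mol for the methoxymethyl member and -13.2 kcal/mol for the 4-(methoxycarbonyl)phenyl member; the two differ by 7.2 kcal/mol, with the methoxymethyl member the lower.

The methoxymethyl member's reaction energy in a conductor-like polarizable continuum model of acetonitrile amounts to -20.5 kcal/mol, the 4-(methoxycarbonyl)phenyl member's to -14.3 kcal/mol; the two differ by 6.2 kcal/mol, with the methoxymethyl member the lower.

On paper, the 4-(methoxycarbonyl)phenyl member's reaction forwards and the methoxymethyl member's backwards add up to an exchange, whose energy is the 4-(methoxycarbonyl)phenyl member's reaction energy less the methoxymethyl member's.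

Between the gas phase and the conductor-like model of acetonitrile the shifts in reaction energy are -0.1 kcal/mol for the methoxymethyl member, -1.1 kcal/mol for the 4-(methoxycarbonyl)phenyl member; the difference between the two changes by 1.0 kcal/mol, from +7.2 kcal/mol to +6.2 kcal/mol.

The count for this class covers 136 pairs built from 109 reactions: a pair's difference changes by a median of 0.7 kcal/mol, against 0.9 kcal/mol for a reaction energy alone, both as sizes; in eight pairs out of ten the change is 1.2 kcal/mol or less; of 96 pairs with a lower member in the gas phase, that member is still the lower in the conductor-like model of acetonitrile in 92, the other one in none, and the call is too close in 4; this pair was itself counted.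

Given a further pair from this class, the difference in the gas phase is kept as the estimate in the conductor-like model of acetonitrile, with 1.2 kcal/mol either way covering eight cases out of ten; in 92 of the 96 ranked pairs the lower member stays the same; single reaction energies are shifted more, but less than twice as much: 0.9 kcal/mol against 0.7 kcal/mol in the median; the accuracy of the continuum model is not what these counts test.

Held against that rule, this pair's difference changes by 1.0 kcal/mol, within the rule's 1.2 kcal/mol; the methoxymethyl member stays the lower member, in the gas phase and in the conductor-like model of acetonitrile.

How often such an estimate holds was counted on some computed cases of the class; for further cases it may hold less often.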